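`[Rh+2:2]<-1<-2<-3<-4([O:6]C(=[O:5])C)(<-[cH-]5[cH]1[cH]2[cH]3[cH]54)<-[n:3]1c2CCCC(c2ccc1-c1sc(c[cH:4]1)Cl)=O`

A pyridine nitrogen, N3, sits next to the metal Rh2; its ring carries a chlorothiophene on the carbon beside N3 and a fused ketone ring on the other flank: `[Rh+2:2]<-1<-2<-3<-4([O:6]C(=[O:5])C)(<-[cH-]5[cH]1[cH]2[cH]3[cH]54)<-[n:3]1c2CCCC(c2ccc1-c1sc(c[cH:4]1)Cl)=O>>[Rh+2:2]<-1<-2<-3<-4<-5(<-[cH]6[cH]1[cH]2[cH]4[cH-]36)(<-[O:6]=C([OH:5])C)[c:4]1c(sc(c1)Cl)-c1ccc2c([n:3]51)CCCC2=O`. The ligands on Rh2 at the start include cyclopentadienyl and acetate. It is not drawn, but at the start C4 is in contact with Rh2. What happens here is a metalation of an aromatic carbon by rhodium, with the proton passed to a bound carboxylate. By the drawing, Rh2-C4 and H4-O5 form, and C4-H4 breaks. OrbMol v2 (a neural network potential) produced both geometries and energies. Opening the carboxylate chelate comes before this step and is not in the barrier.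

Shown a note on the starting form, the drawing and the kind of step, and no number, the forecaster read the start as a pre-activated complex of trivalent, cationic rhodium, with part of the cost of reaching the metal already paid. It looked for a short, concerted step in which O5 swung in to take H4 while O6 stayed on the metal and became the bound carbonyl of acetic acid. It judged that the unsubstituted cyclopentadienyl ring left the metal electrophilic and uncrowded, that the electron-rich thiophene donated well, that the chlorine slightly acidified H4, and that the ketone-bearing ring weakened the pyridine as a donor and kept the metal hungry. Against this it set the ring methylene beside the nitrogen, which crowded the metal and twisted the chelate, though it mistook the external angles of the thiophene, which are in fact wider than a benzene ring's, for small ones that promised to ease closure of the metallacycle, and it settled on a modest barrier. For the end it weighed the strong rhodium-carbon bond against the lost ionic attraction between metal and acetate, and let the bond win by a little, for a mildly downhill step. It placed the saddle point late in metal-carbon bonding, with the carbon-hydrogen bond well stretched and the proton in transit.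

The calculation then gave its own account. OrbMol v2 approximates ωB97M-V/def2-TZVPD, and a small network taught at this level on similar steps corrected its electronic energies. The whole is a cation with one charge, computed without a counterion. Energies are gas-phase electronic energy, counted from the first minimum. The step demands a climb of 8.7 kcal/mol to the saddle point. A single initial conformer stands behind the barrier. The guess for the barrier, 8.0 kcal/mol, ended up 0.7 kcal/mol too low. The electronic energies hold no zero-point energy, while a hydrogen moves in this step. The step ends 11.0 kcal/mol below its start. On end minus start the forecaster named -3.0 kcal/mol, which is 8.0 kcal/mol too high. Rh2-C4 is 2.47 Å at the start, 2.19 Å at the transition state and 2.02 Å at the end. On Rh2-C4 in the transition state the forecaster offered 2.17 Å, which is 0.02 Å too short. C4-H4 is 1.08 Å at the start and 1.27 Å at the saddle point. The guess of 1.33 Å for C4-H4 at the transition state came out 0.06 Å too long. At the transition state H4-O5 is 1.37 Å, at the end 0.98 Å. The angle C4-H4-O5 measures 171° at the saddle. Rh2-O6 comes to 2.07 Å at the saddle point, against 2.03 Å at the start and 2.14 Å at the end. Rh2-N3 comes to 2.12 Å at the saddle point, against 2.10 Å at the start and 2.12 Å at the end. The angle N3-Rh2-C4 is 79° at the transition state and 79° at the end. The angle O6-Rh2-C4 measures 99° at the saddle point.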